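Here is today's step, so read it with me: `O=[N+]([O-])c1cccc([C:4](=[O:3])[N-:5][N+:6]#[C:1]c2ccccc2)c1>>O=[N+]([O-])c1cccc(-[c:4]2[o:3][c:1](-c3ccccc3)[n:6][n:5]2)c1`. The step drawn here, read from left to right, is a ring closure of an N-acyl nitrile imine to a 1,3,4-oxadiazole.

Which bonds have to be made and broken? C1-O3 is the one new bond, and no bond breaks outright. The other changes are changes of order, at three places. C4-O3 drops to a single bond. N5-C4 rises to a double bond. C1-N6, a triple bond as drawn, drops to a double bond.

Now, what is the reactant? Start at C4. You see a carbonyl carbon, doubly bonded to O3, and it bears a benzene ring with a nitro group in the meta position. C4 is also bonded to N5, which carries the formal negative charge. N5 is bonded to N6, which carries the formal positive charge, and N6 is triply bonded to C1. What does C1 bear? A plain phenyl ring, with no substituent on it. So the reacting atoms form an open chain, O3, C4, N5, N6, C1, with O3 and C1 at its two ends.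

How many molecules take part? One. Nothing enters and nothing leaves, and the plus and minus charges cancel, so the molecule is neutral overall. None of the five reacting atoms bears a hydrogen.

And the product? Joining O3 to C1 closes a five-membered ring of O3, C1, N6, N5 and C4. The formal charges are gone, and O3 now bridges C1, which keeps its phenyl ring, and C4, which keeps its nitro-substituted ring.

Gas phase, electronic energies, barriers from the reactant at its lowest located minimum; the geometries come from B3LYP-D3(BJ)/def2-SVP. 7.1 kcal/mol at B3LYP-D3(BJ)/def2-SVP, 5.7 kcal/mol at ωB97M-V/def2-TZVP: this step's barrier moves by -1.4 kcal/mol between the two. Of its class 44 steps are computed alike: for them that move has a median of -1.4 kcal/mol, and eight of ten lie between -2.2 kcal/mol and -1.3 kcal/mol: this step lies inside that span. The barrier at B3LYP-D3(BJ)/def2-SVP with the class's median added came within 0.8 kcal/mol of the barrier at ωB97M-V/def2-TZVP in eight of ten or more of these steps: allow for as much on a next step of the class. Tried on this step: 5.7 kcal/mol expected, 5.7 kcal/mol found at ωB97M-V/def2-TZVP: off by 0.0 kcal/mol, inside the allowance.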